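`C=C/[CH:8]=[CH:2]\[CH:4]=[CH:5]/[CH2:3]C1CCC1>>C=C[CH2:8]/[CH:2]=[CH:4]\[CH:5]=[CH:3]\C1CCC1`

`C=C/[CH:8]=[CH:2]\[CH:4]=[CH:5]/[CH2:3]c1cccc(C#N)c1>>C=C[CH2:8]/[CH:2]=[CH:4]\[CH:5]=[CH:3]\c1cccc(C#N)c1`

The two reactions shown share their class: either one, taken from left to right as drawn, is a [1,5]-sigmatropic hydrogen shift.

Both reactions share one chain of named atoms, running C8, C2, C4, C5, C3, with a terminal vinyl group on C8 at one end and the varied group on C3 at the other. On the left-hand side of each reaction stands a triene: beside the vinyl double bond, double bonds join C8 to C2 and C4 to C5, and C3 is a saturated carbon carrying H3, a second hydrogen and the varied group. The right-hand side of each reaction is an isomer of its left-hand side. It has the H3-C8 bond, which makes C8 a methylene carbon, and the H3-C3 bond is gone. C3-C5 rises to a double bond and C4-C2 rises to a double bond, while C5-C4 drops to a single bond and C2-C8 drops to a single bond. The one group that is changed is the group on C3: a cyclobutyl group in the cyclobutyl member, a 3-cyanophenyl group in the 3-cyanophenyl member. On both sides of each reaction this group is bonded directly to C3, an atom whose bonds change. The cyclobutyl group is a saturated four-membered carbon ring, and the 3-cyanophenyl group is a six-membered benzene ring; each is attached through one ring carbon. The cyano group of the 3-cyanophenyl member stands two ring bonds away from the ring carbon attached to C3.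

One definition serves both members: right-hand side less left-hand side, taken between the reactant and the product, each at its lowest located minimum; the structures of reactants and products were optimised once, at B3LYP-D3(BJ)/def2-SVP, and both levels use them; neither the kind of energy nor the medium changes: each number is an electronic reaction energy in the gas phase; lower means more negative or less positive, and a lower member is named only where the two differ by more than 1.0 kcal/mol.

At B3LYP/def2-SVP, 3.7 kcal/mol is computed as the reaction energy of the cyclobutyl member, 0.3 kcal/mol as that of the 3-cyanophenyl member, so that the 3-cyanophenyl member lies 3.4 kcal/mol lower.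

The reaction energies at B3LYP-D3(BJ)/def2-SVP are 4.9 kcal/mol (the cyclobutyl member) and 1.2 kcal/mol (the 3-cyanophenyl member); the difference comes to 3.7 kcal/mol, and the lower value belongs to the 3-cyanophenyl member.

The difference, the 3-cyanophenyl member's reaction energy less the cyclobutyl member's, is itself a reaction energy: that of a formal exchange, the 3-cyanophenyl member's reaction run forwards and the cyclobutyl member's run backwards.

Between B3LYP/def2-SVP and B3LYP-D3(BJ)/def2-SVP the shifts in reaction energy are +1.2 kcal/mol for the cyclobutyl member, +0.9 kcal/mol for the 3-cyanophenyl member; the difference reads -3.4 kcal/mol at B3LYP/def2-SVP and -3.7 kcal/mol at B3LYP-D3(BJ)/def2-SVP and so changes by 0.3 kcal/mol.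

Within the class (243 counted pairs from 139 reactions), the median sizes are 0.7 kcal/mol for the shift of a reaction energy and 0.4 kcal/mol for the change of a difference; in eight pairs out of ten the change stays at 1.1 kcal/mol or less; a lower member can be named at B3LYP/def2-SVP in 134 pairs: at B3LYP-D3(BJ)/def2-SVP the same member is lower in 117, the other in 2, and the call is too close in 15; this pair was itself counted for the class.

For one more pair from the class, carry the difference at B3LYP/def2-SVP over unchanged; eight times out of ten the difference at B3LYP-D3(BJ)/def2-SVP lies within 1.1 kcal/mol of that; in 117 of the 134 ranked pairs the lower member stays the same; for a single reaction energy the median shift is 0.7 kcal/mol: above a difference's 0.4 kcal/mol, yet under twice that; whether either level is right in itself, these counts do not say.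

Carried over unchanged, this pair's difference would be off by 0.3 kcal/mol, within the 1.1 kcal/mol allowed; and the 3-cyanophenyl member keeps the lower reaction energy from B3LYP/def2-SVP to B3LYP-D3(BJ)/def2-SVP.

How often such an estimate holds was counted on some computed cases of the class; for further cases it may hold less often.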